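`[Pd+:3]<-1<-2([c:2]3cc4c(nc3)[nH]nc4NC(c3ccccn3)=O)(<-[P:6](C)(C)c3ccccc3[P:4]2(C)C)<-[CH:1](C(=O)OC)=[CH2:5]1`

A: Both sides of this step keep P4 and P6 on Pd3, the methyl ester on C1, and the pyridyl amide on the fused ring system that carries C2. Here is the aryl palladium complex of methyl acrylate turning into its alkyl palladium product: `[Pd+:3]<-1<-2([c:2]3cc4c(nc3)[nH]nc4NC(c3ccccn3)=O)(<-[P:6](C)(C)c3ccccc3[P:4]2(C)C)<-[CH:1](C(=O)OC)=[CH2:5]1>>[Pd+:3]1<-2(<-[P:4](C)(c3ccccc3[P:6]2(C)C)C)<-[c:2]2([CH2:5][C@@H:1]1C(=O)OC)cc1c(n[nH]c1nc2)NC(c1ncccc1)=O`

B: What sits on the metal at the start?

A: In the starting complex Pd3 bears bis(dimethylphosphino)benzene. The aryl carbon C2 and the alkene carbons C1 and C5 fill the other sites. The complex is a singly charged cation, taken without a counterion. The aryl is a pyridine ring fused to a pyrazole ring, and the amide nitrogen sits on the pyrazole ring.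

B: And the step itself?

A: The step is the shift of an aryl carbon from cationic palladium to a bound alkene. The alkene is methyl acrylate, with the ester on C1 and two hydrogens on C5. Both energies and geometries were computed with a neural network potential named OrbMol v2.

B: Which bonds change?

A: As drawn, C2-C5 forms, Pd3-C5 breaks and Pd3-C2 loosens. The product has C5 linking C1 to C2, and C1 carries Pd3, the ester and one hydrogen.

B: How do the ligands lie around the metal?

A: On Pd3, C2 lies opposite P6 at the start and C1 opposite P4 at the end; forms with the ligands rearranged were left out. The alkene starts near the plane of the other ligands, so no turn from an upright form is in the barrier. At the end C2 still fills a site on Pd3, and the drawing gives this looser hold as an arrow.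

B: The forecaster had the structures, the type of step, the method and a remark on the start, but no number. The forecaster took the rigid chelate as firmly held through both phosphorus atoms and saw the aryl already beside the alkene, ready to migrate with no prior rearrangement. It judged the acrylate a weak donor but a good electrophile on the cationic metal, and it sent the aryl to the unsubstituted end C5 while the metal slid onto C1. Aryl groups, in its reasoning, migrated easily, their pi system beginning to bond through the ipso carbon while the metal-carbon bond held, and this pointed to a moderate barrier, with the electron-poor fused ring a mild drag and the dimethyl groups little hindrance. It reasoned that a carbon-carbon sigma bond gained at the cost of an alkene pi bond promised a moderately exothermic step, tempered by an unsaturated cation that the ipso contact only partly rescued. It pictured a tight saddle, early to central, with the new bond from C2 to C5 still well short of full and Pd3-C2 only slightly stretched, the aryl staying on the metal through its ipso carbon.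

A: What did the calculation find for the bonds that change?

B: At the outset C2-C5 is 2.69 Å, at the top 2.08 Å, at the finish 1.52 Å. Pd3-C2 passes from 2.06 Å at the outset to 2.12 Å at the top. Pd3-C5 runs from 2.33 Å through 2.31 Å at the top to 2.68 Å. At the outset C1-C5 is 1.36 Å, at the top 1.42 Å, at the finish 1.53 Å. At the top Pd3-C1 is 2.15 Å, at the finish 2.09 Å.

A: And the phosphorus atoms?

B: Pd3-P6 is 2.29 Å at the top, against 2.34 Å at the outset and 2.23 Å at the finish. At the top Pd3-P4 measures 2.28 Å; it is 2.26 Å at the outset and 2.35 Å at the finish. OrbMol v2 imitates ωB97M-V/def2-TZVPD, and a small network taught at this level on similar steps corrected the electronic energies.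

A: What do the energies give?

B: Gas-phase electronic energy is meant, measured from the starting minimum. The step crosses a 4.1 kcal/mol barrier. A single initial conformer underlies the barrier. The second minimum sits 22.9 kcal/mol below the first. That leaves an activation barrier of 27.0 kcal/mol for the way back.

A: How did the forecast fare?

B: On the barrier the forecaster offered 14.0 kcal/mol, which is 9.9 kcal/mol too high. The guess for the end minus the start, -11.0 kcal/mol, ended up 11.9 kcal/mol too high. For C2-C5 in the transition state the guess was 2.03 Å, 0.05 Å too short. The forecast of 2.11 Å for Pd3-C2 at the saddle proved 0.01 Å too short.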